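The bonds that have to break in `COC(=O)O[C:5]1=[C:9](C(=O)OC)[C@H:6]2CC[C@@H:2]1[C:1]2=[O:3]>>COC(=O)O[C:5]1=[CH:2]CC[CH:6]=[C:9]1C(=O)OC.[C-:1]#[O+:3]` are C6-C1 and C2-C1. The reactant is a ketone: C1 carries O3 as a carbonyl group and is joined to C2 and to C6, each of which bears one hydrogen. C2 and C6 are linked on one side by two methylene groups and on the other through C5 and C9, which share a carbon-carbon double bond. The carbocycle so drawn has six atoms, and the carbonyl carbon links two of them. C5 bears a methoxycarbonyloxy group through its oxygen, and C9 bears a methoxycarbonyl group, with C6 as its ring neighbour. In the reaction, C1 departs with O3 as carbon monoxide, in which C1-O3 rises to a triple bond. C6-C9 and C5-C2 each rise to a double bond, and C9-C5 drops to a single bond. The organic product is a diene within the remaining ring, in which C2 and C6 are now doubly bonded carbons with one hydrogen each, and the stereocentres at these two atoms are gone. A card (the numbers of one class's reactions, counted together) of this reaction's class rests on 53 reactions that we have computed ourselves; each is, as drawn, a cheletropic loss of carbon monoxide from a cyclic ketone to a diene; all of them start from a norborn-2-en-7-one with hydrogen or a methoxy, methoxycarbonyl, methyl, phenyl or trifluoromethyl group on a double-bond carbon of the ring; each holds 14 to 20 non-hydrogen atoms in all. From member to member of the card the group on the other double-bond carbon changes. The setting: electronic energy, ωB97M-V/def2-TZVP//B3LYP-D3(BJ)/def2-SVP, the gas phase; a barrier is measured from the minimum at the reactant end of the path. The card's barriers have a median of 37.9 kcal/mol; eight of ten lie between 36.0 kcal/mol and 39.9 kcal/mol. Tried on its own members, each left out in turn, the median of the others misses the calculated barrier by 1.2 kcal/mol on the mean; 81% of these estimates lie within two kcal/mol. The estimate for this reaction is 37.9 kcal/mol: the median of the members beside it. The calculation on this reaction itself puts the barrier at 35.9 kcal/mol. That lies at the lower edge of the span of the card's middle eight tenths, within 0.1 kcal/mol of that end. The estimate stands 2.0 kcal/mol too high, which is larger than the 1.2 kcal/mol that the card errs by on the mean. For the two breaking bonds the card keeps two counts: one of the shorter and one of the longer in each reaction; at the saddle point, eight of ten of the card's reactions show the shorter breaking bond (C6-C1 here) at 2.03 Å to 2.10 Å; estimate 2.07 Å, calculation 1.97 Å; eight of ten of the card's reactions show the longer breaking bond (C2-C1 here) at 2.11 Å to 2.23 Å; estimate 2.14 Å, calculation 2.32 Å.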